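In the reaction `CCCN(c1ccncc1)n1cccc1/[CH:4]=[N:8]/c1ccc(F)cc1.C/[CH:9]=[CH:6]/[N:7]1CCC[C@H]1[C:2](=O)[OH:11]>>CCCN(c1ccncc1)n1cccc1[C@@H:4]([NH:8]c1ccc(F)cc1)[C@H:9](C)/[CH:6]=[N+:7]1\CCC[C@H]1[C:2](=O)[O-:11]`, the imine carbon C4 of the substrate bears a pyrrole ring through a ring carbon, and the imine nitrogen N8 bears a fluorophenyl group. The pyrrole nitrogen carries an amino nitrogen with a propyl and a pyridyl group. In the propanal proline enamine, C9 bears a methyl group and is double-bonded to C6, and C6 is bonded to the ring nitrogen N7. The ring carbon next to N7 carries the carboxylic acid group, in which C2 is bonded to O11 and O11 to H11.

In kind, the step is an addition of a proline enamine to an imine.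

C4-C9 forms between the two reactants, N8-H11 forms, and H11-O11 breaks, so the acid proton moves from O11 to N8. In the product, C6-C9 drops to a single bond, N7-C6 rises to a double bond, and C4-N8 drops to a single bond. The product carries a positive charge on N7 and a negative charge on O11.

From the structures the forecaster reasoned that the imine would be a weak electrophile. It reasoned that the pyrrole at C4 would donate into the carbon-nitrogen double bond and that the fluorophenyl group would help only slightly. The forecaster assumed that charge separation at the transition state would cost energy. The forecaster expected a fairly late transition state with a forming C4-C9 bond a little longer than in reactions of activated imines, a mistaken pairing, since a later transition state has a shorter forming bond. The forecaster reasoned that N8 would be more basic than a carbonyl oxygen. It expected H11 to sit close to N8 at the saddle point, in a bond almost formed but stretched and shared with O11. Attraction between the two large partners should bring the electronic energy of the transition state close to that of the separated molecules. The forecaster judged that joining two molecules into one ordered cyclic structure would supply the main free-energy cost.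

The optimised structure has lengths of 2.29 Å for C4-C9 and 1.05 Å for N8-H11 and 1.63 Å for H11-O11 at the transition state. Concerning the new carbon-carbon bond, the forecast of 2.02 Å for C4-C9 turned out 0.27 Å too short. The forecast of 1.15 Å for N8-H11 turned out 0.10 Å too long.

Bond orders are Wiberg's, from GFN2-xTB. The bonds that form and break show a bond order of 0.26 for C4-C9 at the transition state, a bond order of 0.80 for N8-H11 and a bond order of 0.10 for H11-O11. On the enamine side stand a bond order of 1.45 for C6-C9 and a bond order of 1.36 for N7-C6. On the imine and acid side stand a bond order of 1.35 for C4-N8 and a bond order of 1.41 for O11-C2.

There remains the height of the step. A neural network potential, OrbMol v2, supplied both geometries and energies. Barriers are measured from the separated molecules and given as gas-phase free energy (298 K, 1 atm, low modes after Grimme), unless said otherwise. For this step the calculation gives a 22.2 kcal/mol barrier. The blind forecast of 18.0 kcal/mol for the barrier turned out 4.2 kcal/mol too low. Only one starting conformer was followed. The potential's training target was ωB97M-V/def2-TZVPD, which it reproduces approximately. A fit to DFT on like steps lowered the energy of the saddle point by three tenths of a kcal/mol.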